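I begin with the groups next to the metal. `[RhH:1]<-1(<-[C-]#[O+])(<-[C-]#[O+])(<-[CH2:4]=[CH:3]1NC(N1[C@H](c2cccs2)CC(c2ccc(cc2)OC)=N1)=S)<-[P](C)(c1ccccc1)C>>[Rh:1](<-[C-]#[O+])(<-[P](C)(C)c1ccccc1)(<-[C-]#[O+])[C@H:3]([CH3:4])NC(N1[C@H](c2cccs2)CC(=N1)c1ccc(OC)cc1)=S` In the starting complex Rh1 bears dimethylphenylphosphine and two carbon monoxide ligands. Rh1 also holds H1 and, side-on, the alkene C3-C4. The nitrogen on C3 leads out to a thiocarbonyl carbon and then to a five-membered ring with two neighbouring nitrogens, which carries a thiophene and a methoxyphenyl group. The step is a hydride shift from rhodium to the end carbon of a bound alkene. By the drawing, C4-H1 forms, and Rh1-H1 and Rh1-C4 break. I see C4 end as a methyl group on C3, and I see C3 end on Rh1 beside the phosphine and both carbonyls. The source of both geometries and energies is the neural network potential OrbMol v2. Now I ask what the drawing leaves open. How does the alkene lie against the bond from Rh1 to H1? The alkene starts turned across the bond from Rh1 to H1 and must line up on the way. How many ligand arrangements do I have? One arrangement of the ligands was computed. How far does H1 stretch from Rh1 on its way? Rh1-H1 goes from 1.57 Å in the starting form to 1.63 Å at the top of the barrier. Where does H1 stand relative to C4? C4-H1 is 1.60 Å at the top of the barrier and 1.09 Å in the final form. What does the metal keep hold of at that moment? At the top of the barrier Rh1-C4 is 2.24 Å, and at the top of the barrier Rh1-C3 reads 2.13 Å. What happens to the link between the alkene carbons? C3-C4 is 1.38 Å in the starting form, 1.43 Å at the top of the barrier and 1.52 Å in the final form. I turn to the angles around the moving hydrogen. At the top of the barrier the angle Rh1-H1-C4 comes to 88°, and the angle C3-Rh1-H1 is 76° at the top of the barrier. How tall is this step, and does it run downhill? OrbMol v2 was fitted to ωB97M-V/def2-TZVPD; a small network taught at this level on like steps corrected its electronic energies. Zero-point energy is not part of the electronic energies, and a hydrogen moves in this step. The zero is the first minimum, in gas-phase electronic energy. I get a 17.3 kcal/mol barrier. One initial conformer stands behind the barrier. Counted from the start, the final form is 3.8 kcal/mol lower, and I note 21.1 kcal/mol for the reverse step.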